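Drawn as `CO[C@@:9]1(C(C)C)[CH:2]=[CH:3][C:6]1=O>>CO/[C:9](C(C)C)=[CH:2]\[CH:3]=[C:6]=O`, the step starts from a cyclobutenone whose C9 carries a methoxy group and an isopropyl group. C9 bears no hydrogen, and its two ring neighbours are the carbonyl carbon C6 and the alkene carbon C2. The ring holds four carbons, joined in the sequence C9, C2, C3, C6, with a double bond between C2 and C3 and the carbonyl oxygen on C6. C2 and C3 each carry one hydrogen. C9 is the one stereocentre of the reactant, and the drawing fixes its configuration.

What has to happen can be read by comparing the two structures. The product `CO/[C:9](=[CH:2]\[CH:3]=[C:6]=O)C(C)C` has no ring, so one ring bond must go, and the drawing names it: C6-C9 breaks. This is the bond between the carbonyl carbon and the carbon with the two substituents. C6 keeps its oxygen and its link to C3, and the skeleton now runs as an open chain from C9 through C2 and C3 to C6. The chain ends in a ketene: C6-C3 rises to a double bond, so C6 carries two double bonds, one to oxygen and one to C3. At the other end of the chain, C2-C9 rises to a double bond, so C9 ceases to be a stereocentre. Between them, C3-C2 drops to a single bond. One bond breaks, none forms, and the methoxy and isopropyl groups stay on C9. The product is drawn as one alkene isomer, with the methoxy group on the same side of the C2-C9 double bond as C3.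

No structure was relaxed in a solvent: each number there rests on single points at the gas-phase geometries and is set against the gas phase; energies are electronic, at B3LYP-D3(BJ)/def2-SVP, the barrier counted from the minimum at the reactant end of the path; 0.5 kcal/mol or less counts as about the same. The calculation finds a barrier of 31.3 kcal/mol in the gas phase. In acetonitrile the conductor-like model raises the barrier by 1.0 kcal/mol and SMD raises it by 1.2 kcal/mol. In toluene the conductor-like model raises the barrier by 0.6 kcal/mol and SMD raises it by 0.8 kcal/mol. Acetonitrile and toluene leave the barrier about where the other does, 0.4 kcal/mol apart, both in the conductor-like model. By charge is meant the IAO charge. The labelled atoms are the ring carbons C2, C3, C6 and C9 of the reactant as drawn: at them C6-C9 breaks, C6-C3 rises to a double bond, C2-C9 rises to a double bond and C3-C2 drops to a single bond. At the transition state the labelled atoms bear about as much charge, signs aside, as at the reactant end of the path. Take 100 steps computed alike whose labelled atoms bear about as much charge, signs aside, at the transition state: acetonitrile in the conductor-like model lowers the barrier in 51 of them, leaves it about the same in 33 and raises it in 16; this step is among the 16 with the higher barrier; in SMD acetonitrile raises this step's barrier.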